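The question is which bonds change in `CC[c:3]1nc[cH:6][n:1][n:7]1.Clc1cccc([C:8]#[CH:9])c1>>CC[c:3]1nc[cH:6][c:8](-c2cccc(Cl)c2)[cH:9]1.[N:1]#[N:7]` and how its barrier stands among the steps of its class. In the triazine `CC[c:3]1nc[cH:6][n:1][n:7]1`, C3 carries an ethyl group and lies between N7 and the unlabelled ring nitrogen, while C6 carries a hydrogen and lies between N1 and an unlabelled ring carbon that also bears a hydrogen. The triazine is a six-membered ring with three nitrogens. In the alkyne `[CH:9]#[C:8]c1cccc(Cl)c1`, C8 carries a meta-chlorophenyl ring and C9, the terminal carbon, carries a hydrogen. The step drawn here, read from left to right, is a Diels-Alder reaction of a triazine or pyridazine with an alkyne in which dinitrogen leaves in the same kinetic step. From the saddle point the path followed at this level leads down to the aromatic ring and dinitrogen and passes the bicyclic adduct's geometry without stopping at a minimum.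

The alkyne reacts at C3 and C6, which are separated by N7 and N1 on one side of the ring. C3-C9 forms, joining the ethyl-bearing ring carbon to the terminal alkyne carbon. C6-C8 forms, joining the ring carbon with the hydrogen to the alkyne carbon with the meta-chlorophenyl ring. C3-N7 breaks and N1-C6 breaks. N7 and N1 leave the ring as dinitrogen `[N:1]#[N:7]`, still bonded to each other. The new ring is the pyridine `CC[c:3]1[cH:9][c:8](-c2cccc(Cl)c2)[cH:6]cn1`, in which the two alkyne carbons stand where N7 and N1 stood. C9, with its hydrogen, lies between C3 and C8, and C8, with its meta-chlorophenyl ring, stands opposite the ring nitrogen.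

The geometries come from B3LYP-D3(BJ)/def2-SVP; the barriers, electronic energies in the gas phase, count from the separated molecules. The barrier of this step: 29.3 kcal/mol at B3LYP/def2-SVP; 19.6 kcal/mol at B3LYP-D3(BJ)/def2-SVP; the move, -9.7 kcal/mol. The median move among 296 steps of its class computed alike is -10.0 kcal/mol; eight of ten are found in the span from -11.9 kcal/mol to -8.5 kcal/mol: this step lies inside that span. What carries over to a next step computed alike is the barrier at B3LYP/def2-SVP plus the class's median, with an allowance of 1.9 kcal/mol, as an estimate of the barrier at B3LYP-D3(BJ)/def2-SVP: no fewer than eight of ten counted steps lay within the allowance. With nothing added this step's barriers at B3LYP/def2-SVP and at B3LYP-D3(BJ)/def2-SVP lie 9.7 kcal/mol apart; with the median added the sum reads 19.3 kcal/mol and misses by 0.3 kcal/mol: within the allowance. None of the 296 steps counted is this step.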